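Look at what sits on and next to the reacting atoms in this reaction: `C[Si](C)(C)[C:5]([C:9](C)=[O:8])=[C:2](C)[CH3:3]>>C[Si](C)(C)/[C:5](=[C:9](\C)[OH:8])[C:2](C)=[CH2:3]`. The step drawn here, read from left to right, is a [1,5] sigmatropic shift of hydrogen from a methyl group, cis to the carbonyl group, to the oxygen of an enone or enal, giving a dienol. What do you find on the left? C5 carries a trimethylsilyl group and an acetyl group, and a double bond joins it to C2. C2 bears two methyl groups, and one of them is C3, which holds H3. In the acetyl group, the carbonyl carbon C9 bears a methyl group and the carbonyl oxygen O8. Where does H3 start and where does it end? Read the chain of atoms H3, C3, C2, C5, C9, O8: H3 leaves one end and arrives at the other. Which bonds change? H3-C3 breaks and H3-O8 forms. C3-C2 rises to a double bond, and C3 is now a methylene end on C2. C2-C5 drops to a single bond. C5-C9 rises to a double bond, and C9-O8 drops to a single bond, so O8 now bears the former H3 as a hydroxyl group on C9. On geometries from B3LYP-D3(BJ)/def2-SVP throughout: electronic energies in the gas phase, with barriers from the reactant at its lowest located minimum. This step's barrier is 26.5 kcal/mol at B3LYP-D3(BJ)/def2-SVP and 30.4 kcal/mol at ωB97M-V/def2-TZVP: it moves by +3.9 kcal/mol. Computed alike, 225 steps of its class show a median move of +2.9 kcal/mol; the middle eight tenths reach from +2.1 kcal/mol to +3.7 kcal/mol: this step lies over the upper end of that span. What carries over to a next step computed alike is the barrier at B3LYP-D3(BJ)/def2-SVP plus the class's median, with an allowance of 0.8 kcal/mol, as an estimate of the barrier at ωB97M-V/def2-TZVP: in eight of ten cases or more a counted step stayed within the allowance. Left as they are, this step's two barriers are 3.9 kcal/mol apart; with the median added the sum reads 29.4 kcal/mol and misses by 1.0 kcal/mol: outside the allowance. This step is itself among the 225 steps counted.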